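The structures of `[F:4][C:9][F:3].CC(C)(c1cccc(F)c1)[C:6]#[CH:8]>>CC(C)(c1cccc(F)c1)[C:6]1=[CH:8][C@@:9]1([F:4])[F:3]` show what sits on each reacting atom. C9 carries the two fluorine atoms F3 and F4 and no other substituent; it has two bonds, both to fluorine, and no formal charge. C8 is the terminal alkyne carbon and carries one hydrogen. C6 is the internal alkyne carbon and carries a quaternary carbon, which in turn bears two methyl groups and a phenyl ring. That ring has one fluorine atom meta to its point of attachment. The quaternary carbon is bonded to C6 and to neither C8 nor C9. The methyl carbons and the attached ring carbon each stand two bonds from C6.

As drawn, from left to right, this step is an addition of a singlet carbene to an alkyne (a cyclopropene forms).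

Two new bonds lead to the product, and C9 is the atom common to both: C9-C8 forms at the terminal alkyne carbon, and C9-C6 forms at the internal one. These two bonds end at carbons with different substituents, hydrogen on C8 and the quaternary carbon on C6. C8-C6, a triple bond in the alkyne, drops to a double bond in the product. As drawn, no bond breaks. F4-C9 and C9-F3 are drawn as single bonds on both sides of the arrow.

In the product, C9 has four neighbours: F3, F4, C6 and C8. C8 has three: C6, C9 and its hydrogen. C6 also has three: C8, C9 and the quaternary carbon. The atoms C6, C8 and C9 make up a three-membered ring, which holds the double bond C8-C6 and has both fluorine atoms on C9. The quaternary carbon stays on C6, and its two methyl groups and the fluorinated phenyl ring keep the connections they have in the alkyne.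

A bond's progress is the share made of its change in Wiberg bond order from end to end of the path; the energies, electronic, in the gas phase, at B3LYP-D3(BJ)/def2-SVP, count from the complex of the two partners. The step has a barrier of 10.0 kcal/mol and a reaction energy of -53.5 kcal/mol. The saddle point in numbers: C9-C8 2.49 Å (bond order 0.35) and C9-C6 1.96 Å (bond order 0.40). On the mean the two forming bonds have come 36% of their way at the saddle point; the 112 steps of its class computed alike show a median of 25%, eight of ten between 19% and 36%: this step lies at the upper edge of that span, within a point of its end. Of these steps the half with a reaction energy of -65.7 kcal/mol or under has its saddle points at a median of 25%, the other half at 28%: in this class the bonds have come less far at the saddle points of the more downhill steps; this step is of the less downhill half. The 154 classes computed alike, cut in three by their median reaction energies: in the most downhill third (-108.0 kcal/mol to -35.0 kcal/mol) the classes' saddle points lie at a median of 26%, in the middle third at 39%, in the third at the uphill end (-10.0 kcal/mol to +38.3 kcal/mol) at 51%; this step's class, at -65.7 kcal/mol, is of the first third; for related steps textbooks know this direction, the more downhill the earlier the saddle point, as the Hammond postulate. Eight of ten or more of the steps of this step's class keep within 11 points of its median; allow for as much on a next step of the class; less far the more downhill that next step is.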